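Groups at the reacting atoms, as drawn: `[BH3-:9][NH3+:1].C[C:3](C)=[N:6]c1ccco1>>[BH2:9][NH2:1].C[CH:3](C)[NH:6]c1ccco1`. The step drawn here, read from left to right, is a transfer of two hydrogens from an amine borane to an imine. In the imine `C[C:3](C)=[N:6]c1ccco1`, C3 carries two methyl groups and is double-bonded to N6. N6 carries a furan ring, attached through the ring carbon next to the ring oxygen. The amine borane `[BH3-:9][NH3+:1]` has three hydrogens on B9 and three on N1, with a formal negative charge on B9 and a formal positive charge on N1. Of these six hydrogens, two are the reacting ones: H1 on N1 and H9 on B9. H1-N1 breaks and H1-N6 forms. B9-H9 breaks and H9-C3 forms. C3-N6 drops to a single bond. New in the amine `C[CH:3](C)[NH:6]c1ccco1` are the hydrogens on its two reacting atoms: C3 now bears the former H9 along with its two methyl groups and N6, and N6 bears the former H1 along with the furan ring and C3. The other product, `[BH2:9][NH2:1]`, has two hydrogens on B9, two on N1, and no formal charges. Both barriers are electronic energies in the gas phase, counted from the separated molecules, on geometries from B3LYP-D3(BJ)/def2-SVP. This step's barrier is 5.3 kcal/mol at B3LYP-D3(BJ)/def2-SVP and 9.6 kcal/mol at B3LYP-D3(BJ)/def2-TZVP: it moves by +4.3 kcal/mol. In its class 122 steps are computed alike, median move +4.6 kcal/mol; eight of ten moves range from +4.1 kcal/mol to +5.8 kcal/mol: this step lies inside that span. The B3LYP-D3(BJ)/def2-TZVP barrier of a next step computed alike is estimated from its B3LYP-D3(BJ)/def2-SVP barrier by adding the class's median, and 1.2 kcal/mol is the allowance: eight of ten or more of the steps counted came within the allowance. This step's own barriers, 5.3 kcal/mol at B3LYP-D3(BJ)/def2-SVP and 9.6 kcal/mol at B3LYP-D3(BJ)/def2-TZVP, differ by 4.3 kcal/mol; counting the median in, the sum is 9.9 kcal/mol, the distance 0.3 kcal/mol: within the allowance. The 122 steps counted include this step.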